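`F[B-:2](F)([CH2:7][CH:1]=[CH2:9])[N+:3](C1CCC1)=[CH2:8]`

The single change between these two structures is the group on N3: a cyclobutyl ring in `C=CC[B-](F)(F)[N+](=C)C1CCC1`, an isopropyl group in `C=CC[B-](F)(F)[N+](=C)C(C)C`. Everything else is the same in both. What happens to them? Take the cyclobutyl member as drawn: `F[B-:2](F)([CH2:7][CH:1]=[CH2:9])[N+:3](C1CCC1)=[CH2:8]>>F[B:2](F)[N:3](C1CCC1)[CH2:8][CH2:9][CH:1]=[CH2:7]`. You can read it straight off the labels: C9-C8 forms and C7-B2 breaks. Where does the varied group sit relative to those two bonds? N3 carries both C8 and B2, so the group stands next to one end of each bond, and neither bond is on N3 itself.

That leaves you three questions. What does the swap do to the barrier? Does it touch C9-C8? Does it touch C7-B2?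

Start with the barrier. Unless something else is named, an energy here is an electronic energy at ωB97M-V/def2-TZVP on geometries from B3LYP-D3(BJ)/def2-SVP in the gas phase and a barrier is counted from the reactant at its lowest located minimum. The members are compared by their boat transition states, and the chair ones are left out. In the calculation, going from the isopropyl member to the cyclobutyl member raises the barrier in electronic energy above the reactant at its lowest located minimum at ωB97M-V/def2-TZVP//B3LYP-D3(BJ)/def2-SVP in the gas phase by 1.5 kcal/mol, from 16.8 kcal/mol to 18.3 kcal/mol.

Now go to the two transition states and take the bonds one at a time. Bond orders are Wiberg bond orders in the IAO basis, at B3LYP-D3(BJ)/def2-SVP. C8 is bonded to N3, and the new bond C9-C8 is the one to ask about next, with C7-B2 beside it. How long are they at each saddle point? The optimised structures have 2.15 Å for C9-C8 and 1.91 Å for C7-B2 at the transition state of the cyclobutyl member, and 2.13 Å for C9-C8 and 1.95 Å for C7-B2 at the transition state of the isopropyl member. Set side by side, the two members are about the same in the C9-C8 distance, the share of its change in bond order that C9-C8 has made and the share of its change in bond order that C7-B2 has made, all at the transition state. And what of C7-B2, the bond on the boron? C7-B2 at the transition state of the isopropyl member, 1.95 Å, is longer than that bond at the transition state of the cyclobutyl member, 1.91 Å.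

Within each member, how do the two bonds stand against each other? C9-C8 and C7-B2 are about equally far along at the transition state of the cyclobutyl member, and C9-C8 and C7-B2 are about equally far along at the transition state of the isopropyl member. Along the path, the transition state is central in both members.

Where does the step end? You get `[CH2:7]=[CH:1][CH2:9][CH2:8][N:3]([B:2](F)F)C1CCC1` from the cyclobutyl member and `[CH2:7]=[CH:1][CH2:9][CH2:8][N:3]([B:2](F)F)C(C)C` from the isopropyl member, each with B2 holding its two fluorines on N3. Comparing the two ends of the step, the reaction energy in electronic energy between the reactant and the product, each at its lowest located minimum at ωB97M-V/def2-TZVP//B3LYP-D3(BJ)/def2-SVP in the gas phase for the isopropyl member, -25.1 kcal/mol, is lower than that for the cyclobutyl member, -22.3 kcal/mol.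

You can close by looking at the barrier again: the barrier in electronic energy above the reactant at its lowest located minimum at B3LYP-D3(BJ)/def2-SVP in the gas phase for the cyclobutyl member, 13.7 kcal/mol, is higher than that for the isopropyl member, 12.5 kcal/mol.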